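Methoxy member: `CO[c:5]1o[cH:2][cH:9][cH:6]1.CO/[CH:4]=[CH:7]/C#N>>CO[C@@:5]12O[C@@H:2]([CH:9]=[CH:6]1)[C@@H:4](OC)[C@@H:7]2C#N`

Bromo member: `Br[c:5]1o[cH:2][cH:9][cH:6]1.CO/[CH:4]=[CH:7]/C#N>>CO[C@@H:4]1[C@H:2]2O[C@:5](Br)([CH:6]=[CH:9]2)[C@H:7]1C#N`

As drawn, from left to right, either reaction is a Diels-Alder reaction.

Same in the methoxy member and the bromo member: the partner, a trans alkene with a methoxy group on C4 and a cyano group on C7. Same too: the diene skeleton, a furan, whose ring oxygen links C2 and C5 and whose carbons run C5, C6, C9, C2. Two bonds form, C5-C7 and C2-C4, and nothing is drawn as breaking. In the same step, C5-C6, C9-C2 and C7-C4 each drops to a single bond, and C6-C9 rises to a double bond. The one group that changes sits on C5: a methoxy group in the methoxy member, a bromine atom in the bromo member. C5 is a terminal carbon of the diene and takes on the new bond to C7, so the changed group stands directly on a reacting atom. C2, the other terminal carbon, carries a hydrogen in both. Each product is a bicycle: a six-membered carbon ring, C5, C6, C9, C2, C4, C7, with the oxygen bridging C2 and C5. C5 keeps its group, C4 its methoxy group and C7 its cyano group.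

The zero of both barriers is the separated molecules; the geometries come from B3LYP-D3(BJ)/def2-SVP for both kinds of energy, the harmonic frequencies from the same level; the barriers are given at B3LYP-D3(BJ)/def2-SVP, in the gas phase, all of them; gaps of 1.0 kcal/mol or less are left uncalled; a free energy here means 298.15 K and an ideal gas at 1 atm for every molecule; at the saddle point the two molecules move as one: of two molecules' translation and rotation only one molecule's is left, and the free energy counts that loss where the electronic energy does not.

In electronic energy, the methoxy member has a barrier of 17.9 kcal/mol and the bromo member one of 24.9 kcal/mol: the two lie 7.0 kcal/mol apart, and the methoxy member has the lower barrier.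

For the methoxy member the barrier in free energy is 32.1 kcal/mol, for the bromo member it is 39.1 kcal/mol; the methoxy member's is the lower by 7.0 kcal/mol.

From electronic energy to free energy the methoxy member's barrier moves by +14.2 kcal/mol and the bromo member's by +14.2 kcal/mol: taken as the bromo member's barrier less the methoxy member's, the gap is +7.0 kcal/mol before the change and after, the same to the tenth.

For the 3,505 pairs counted in this class, which 3,749 reactions make up, a gap moves by 0.3 kcal/mol in the median where a barrier moves by 15.0 kcal/mol (sizes alone), and by 0.7 kcal/mol or less in eight pairs of ten; 2,051 of the pairs have a gap that is called in electronic energy: in free energy the order is kept in 1,832 of these, turned round in 1 and too close to call in 218; this pair is among those counted.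

When a further pair of the class is taken up, the gap in electronic energy stands for the gap in free energy, give or take 0.7 kcal/mol in eight cases of ten; a single barrier is another matter: its median move, 15.0 kcal/mol, is at least twice the gap's, 0.3 kcal/mol; the 0.7 kcal/mol comes from the spread of the gaps' moves and says nothing of the error of the harmonic treatment.

For this pair the gap's move is 0.0 kcal/mol: within the 0.7 kcal/mol that covers eight cases of ten; the methoxy member has the lower barrier in electronic energy and in free energy alike: the order holds.

How often such an estimate holds was counted on some computed cases of the class; for further cases it may hold less often.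

The members are compared by their exo transition states, and the endo ones are left out.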